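Note to self: one saddle point, many numbers called the barrier. Which bonds have to be made and broken in `COC[C:3]([C-:1](C#N)[N+:5](C)=[CH2:4])=[O:9]>>COC[C:3]1=[C:1](C#N)[N:5](C)[CH2:4][O:9]1`? C4-O9 forms, the one new bond, joining the methylene end to the carbonyl oxygen. No bond breaks outright in the drawing. C1-C3 rises to a double bond. N5-C4 drops to a single bond, and C3-O9 drops to a single bond. The reactant carries a formal plus charge on N5 and a formal minus charge on C1. The product carries no formal charges. Its ring has five members, with the cyano group, the methyl group and the methoxymethyl group as substituents.

The step drawn here, read from left to right, is a ring closure of an acyl azomethine ylide to a 4-oxazoline.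

How high is the barrier of this step? What happens to that number when the kind of energy changes, and what happens when the zero of the count changes?

Convention for this page: unless something else is named, an energy here is an electronic energy at ωB97M-V/def2-TZVP on geometries from B3LYP-D3(BJ)/def2-SVP in the gas phase, and a barrier is counted from the reactant at its lowest located minimum. Start from the bare number: the calculation finds a barrier of 7.6 kcal/mol in electronic energy above the reactant at its lowest located minimum at ωB97M-V/def2-TZVP//B3LYP-D3(BJ)/def2-SVP in the gas phase. Zero-point energy is the next correction, and the step then has a barrier of 7.5 kcal/mol in electronic energy with zero-point energy above the reactant at its lowest located minimum at ωB97M-V/def2-TZVP//B3LYP-D3(BJ)/def2-SVP in the gas phase.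

Enthalpy is next on the list. The enthalpy of activation is the enthalpy of the saddle point minus that of the reactant, with zero-point and thermal terms included. For this step the entry is a barrier of 7.0 kcal/mol in enthalpy above the reactant at its lowest located minimum at ωB97M-V/def2-TZVP//B3LYP-D3(BJ)/def2-SVP in the gas phase.

Free energy comes with two treatments of the low modes and two standard states, so there are four entries to keep apart. The plain harmonic treatment gives a barrier of 8.3 kcal/mol in free energy (harmonic, 1 atm) above the reactant at its lowest located minimum at ωB97M-V/def2-TZVP//B3LYP-D3(BJ)/def2-SVP in the gas phase. Going from electronic energy to free energy (harmonic, 1 atm) at B3LYP-D3(BJ)/def2-SVP in the gas phase moves the barrier, counted from the reactant at its lowest located minimum, by 0.7 kcal/mol, which counts as about the same. With the low modes handled differently, the step has a barrier of 8.0 kcal/mol in free energy (low modes after Grimme, 1 atm) above the reactant at its lowest located minimum at ωB97M-V/def2-TZVP//B3LYP-D3(BJ)/def2-SVP in the gas phase. Switching the standard state, the harmonic entry reads as a barrier of 8.3 kcal/mol in free energy (harmonic, 1 M) above the reactant at its lowest located minimum at ωB97M-V/def2-TZVP//B3LYP-D3(BJ)/def2-SVP in the gas phase. The matching entry for the other treatment is a barrier of 8.0 kcal/mol in free energy (low modes after Grimme, 1 M) above the reactant at its lowest located minimum at ωB97M-V/def2-TZVP//B3LYP-D3(BJ)/def2-SVP in the gas phase.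

Now the zero of the count. Every entry so far starts from the reactant at its lowest located minimum. The path has a starting point of its own, and the count from there comes to a barrier of 6.8 kcal/mol in electronic energy above the minimum at the reactant end of the path at ωB97M-V/def2-TZVP//B3LYP-D3(BJ)/def2-SVP in the gas phase.

Where does the step lead? The step has a reaction energy in electronic energy between the minima at the two ends of the path at B3LYP-D3(BJ)/def2-SVP in the gas phase that comes to -3.2 kcal/mol. The step has a reaction energy in electronic energy between the minima at the two ends of the path at ωB97M-V/def2-TZVP//B3LYP-D3(BJ)/def2-SVP in the gas phase that comes to -9.7 kcal/mol.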